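Shown `c12c(=Nc3ccccc3S2)c2c([c:9]3=[N:4][c:8]4[c:6]([cH:1][cH:7][c:10]([N+](=O)[O-])c4)Oc13)cccc2.F[C:2](F)F>>[C:10]1([C@H:7]([CH:1]=[C:6]2Oc3[c:9](c4ccccc4c4c3Sc3c(N=4)cccc3)=[N:4][C:8]2=C1)[C:2](F)(F)F)[N+](=O)[O-]`, the forecaster thought of the trifluoromethyl radical as very reactive and ready to form a strong bond to carbon.

The drawing shows an attack of a small carbon radical at a carbon of a six-membered aromatic ring.

In the drawing, C2 is the carbon of the radical and bears three fluorines. C7 is a ring carbon with one hydrogen, and its ring neighbours are C1 and C10. C10 bears the nitro group. The ring also holds C6, which bears an oxygen, and C8, which bears N4. C7 and C2 are unbonded in the reactants, and the one new bond is C7-C2. In the product, C7 carries the trifluoromethyl group and its hydrogen.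

The forecaster reasoned that so reactive a partner should meet the ring at an early transition state. It expected the forming C7-C2 bond to stay long there, clearly short of the final single bond. For the barrier, the forecaster reasoned from additions of this radical to simple arenes. It argued that the nitro group should make this ring a poor match for an electrophilic radical. Against that, it reasoned that the large fused framework should donate density through N4, and that the spread of the unpaired electron in the product should help. It argued that attraction between the radical and the large ring system should offset part of the barrier. The forecaster judged that these effects should largely cancel, so it expected a barrier close to that of a simple arene.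

Now for the calculation. Barriers count from the separated molecules, as gas-phase electronic energy. A neural network potential named OrbMol v2 provided both geometries and energies.

Taken over the whole step, the calculation comes to a reaction energy of -34.4 kcal/mol between the isolated, relaxed molecules of both sides. The height of the step is the next question, and the answer is a barrier that comes to 3.6 kcal/mol. The blind guess of 4.0 kcal/mol for the barrier lies 0.4 kcal/mol over the calculated value. The path began from a single initial conformer.

Now the ring and its neighbours, bond by bond. Take the two ring bonds at C7. The reactant has a C10-C7 separation of 1.39 Å at the reactant end and a C7-C1 distance of 1.38 Å at the reactant end. The transition state shows C10-C7 measuring 1.40 Å at the saddle point and a C7-C1 distance of 1.40 Å at the saddle. The product has C10-C7 measuring 1.50 Å at the product end and a C7-C1 distance of 1.50 Å at the end of the path.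

One atom along from C7 lies the ring bond C1-C6, with C1-C6 of length 1.38 Å in the path's first minimum, a C1-C6 distance of 1.37 Å in the transition state and a C1-C6 distance of 1.33 Å at the product end of the path.

The nitrogen N4 joins C8 to C9 and so ties this ring to the rest of the fused system. For C8-N4 the three structures give C8-N4 at 1.40 Å at the path's reactant end, a C8-N4 distance of 1.38 Å in the transition structure and a C8-N4 distance of 1.29 Å at the product end. On the other side of the nitrogen stand an N4-C9 distance of 1.29 Å at the path's reactant end, an N4-C9 distance of 1.29 Å at the saddle point and an N4-C9 distance of 1.37 Å in the path's last minimum.

That leaves the new bond. The optimised product has C7-C2 of length 1.54 Å at the path's end. The saddle point has a C7-C2 separation of 2.34 Å in the transition structure. The guess of 2.30 Å for C7-C2 is 0.04 Å shorter than the calculated value. The potential imitates ωB97M-V with def2-TZVPD. One shift fitted to DFT on steps of this kind raised the energy of the separated reactants by four tenths of a kcal/mol.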